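Which of the two new carbon-carbon bonds in this step gets going first, and by how much?

The step as drawn is `O=[C:4]=[C:8](F)F.COC(OC)[C:5]#[C:2]C(F)(F)F>>COC(OC)[C:5]1=[C:2](C(F)(F)F)[C:8](F)(F)[C:4]1=O`.

The step drawn here, read from left to right, is a [2+2] cycloaddition of a ketene with an alkyne to a cyclobutenone.

Partner A is `O=[C:4]=[C:8](F)F`, which bears C4 and C8, and partner B is `COC([C:5]#[C:2]C(F)(F)F)OC`, which bears C2 and C5. C4 carries the oxygen and is double-bonded to C8, which carries two fluorine atoms. C5 and C2 share a triple bond; C5 carries the carbon with two methoxy groups, and C2 carries the trifluoromethyl group.

What has to change? C8-C2 and C4-C5 form. C8-C4 drops to a single bond, and C5-C2 becomes a double bond. The product holds a four-membered ring.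

How long are the new bonds at the saddle point? The optimised structure has C8-C2 at 2.82 Å and C4-C5 at 1.97 Å at the transition state.

How far has each of them come? Charges are IAO charges and bond orders are Wiberg bond orders in the IAO basis, at B3LYP-D3(BJ)/def2-SVP. The calculation finds a bond order of 0.09 for C8-C2 at the transition state and a bond order of 0.32 for C4-C5. C8-C2 has covered 9% of the way to its product bond order, and C4-C5 has covered 33% of the way to its product bond order. Along the path C8-C2 lags behind C4-C5. The path runs in two stages through a single transition state, with no minimum between them.

Where does this point lie between the two ends of the path? The two forming bonds have made 21% of their change in bond order on average at the transition state, and this is an early transition state.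

Which partner supplies electrons on the way there? Two routes between the frontier orbitals are open: the gap from the HOMO of partner B to the LUMO of partner A at B3LYP-D3(BJ)/def2-SVP, 5.2 eV, is smaller than the gap from the HOMO of partner A to the LUMO of partner B at B3LYP-D3(BJ)/def2-SVP, 6.2 eV. On the charge count, partner B has given up 0.12 e of charge at the transition state, and partner A has taken up 0.12 e of charge at the transition state.

How high is the barrier? For the energies, here the level is ωB97M-V/def2-TZVP//B3LYP-D3(BJ)/def2-SVP in the gas phase, energies are told in electronic energy and a barrier is measured from the separated molecules, save where something else is named. With the saddle point and the minima on both sides kept as optimised at B3LYP-D3(BJ)/def2-SVP, the barrier in electronic energy above the separated molecules in the gas phase comes to 2.5 kcal/mol at B3LYP-D3(BJ)/def2-SVP, 4.3 kcal/mol at PBE0-D3(BJ)/def2-TZVP, 8.7 kcal/mol at ωB97X-D/6-311+G(d,p) and 8.7 kcal/mol at ωB97M-V/def2-TZVP.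

What does it cost to bend each partner into shape? In the calculation, the 12.5 kcal/mol of electronic energy to distort partner A, the 1.1 kcal/mol of electronic energy to distort partner B and the electronic interaction energy of -11.1 kcal/mol between them add up to the barrier of 2.5 kcal/mol in electronic energy above the separated molecules at B3LYP-D3(BJ)/def2-SVP in the gas phase.

Where does the step end? The end of the path comes with a -75.6 kcal/mol reaction energy at ωB97M-V/def2-TZVP//B3LYP-D3(BJ)/def2-SVP in the gas phase, in electronic energy, between the separate, relaxed molecules of the two sides.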